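Question: which bonds change in `COC(=O)C[C:5]#[N+:2][S-:7].CO[CH:9]=[CH2:1]>>COC(=O)C[C:5]1=[N:2][S:7][C@@H:9](OC)[CH2:1]1`, and how high is the barrier of this step?

Two bonds have to be made, C5-C1 and S7-C9, and no bond breaks outright. C5-N2, a triple bond in the reactant with the ester group, drops to a double bond in the product. C1-C9, a double bond in the reactant with the methoxy group, drops to a single bond in the product.

Now the structures, one at a time. The reactant with the ester group holds a chain of three atoms, C5, N2 and S7, with a formal positive charge on N2 and a formal negative charge on S7. C5 carries a methylene group, and that methylene group links it to the ester group. The chain therefore has two ends, C5 and S7, and both of them find a new partner in this reaction.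

The other reactant also offers two ends, those of its carbon-carbon double bond. C9 carries the methoxy group and one hydrogen, while C1 is a plain methylene end. As drawn, C5 binds C1 and S7 binds C9, so the carbon bearing the methoxy group ends up on sulfur.

The product is a ring of five atoms, running C5, N2, S7, C9, C1 and back to C5. Its formal charges are gone, and the nitrogen-sulfur bond is single on both sides of the arrow. The ester side chain stays on C5, and the methoxy group stays on C9, which now also bears sulfur, C1 and its hydrogen. All of these changes belong to one step, with one saddle point between the complex of the two partners and the product. What remains is the height of that saddle point.

Energies are electronic, at B3LYP-D3(BJ)/def2-SVP; the barrier is counted from the complex of the two partners; each number in a solvent rests on single points at the gas-phase geometries and is set against the gas phase; 0.5 kcal/mol or less counts as about the same. For this step the calculation arrives at a barrier of 11.8 kcal/mol in the gas phase. For acetonitrile, the conductor-like model lowers the barrier by 0.6 kcal/mol; SMD raises it by 0.1 kcal/mol: the second counts as about the same as in the gas phase. For toluene, the conductor-like model lowers the barrier by 0.3 kcal/mol; SMD raises it by 0.4 kcal/mol: both count as about the same as in the gas phase. Acetonitrile and toluene leave the barrier about where the other does, 0.3 kcal/mol apart, both in the conductor-like model. Charges are IAO charges. The labelled atoms as drawn are C5, N2 and S7 of the reactant with the ester group and C1 and C9 of the reactant with the methoxy group; at them C5-C1 and S7-C9 form, C5-N2 drops to a double bond and C1-C9 drops to a single bond. Signs aside, the labelled atoms bear about as much charge at the transition state as at the reactant end of the path. Of every 100 steps computed alike whose labelled atoms bear about as much charge, signs aside, at the transition state, acetonitrile in the conductor-like model lowers the barrier in 47, leaves it about the same in 35 and raises it in 18: this step is one of the 47 with the lower barrier; in SMD acetonitrile leaves this step's barrier about the same.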